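`C/[N+:9]([O-:5])=[CH:6]/c1ccccc1Cl.C[C:7]#[CH:8]>>C[N:9]1[O:5][CH:8]=[C:7](C)[C@H:6]1c1ccccc1Cl`

`C/[N+:9]([O-:5])=[CH:6]/C1CC1.C[C:7]#[CH:8]>>C[N:9]1[O:5][CH:8]=[C:7](C)[C@@H:6]1C1CC1`

One class holds both reactions shown: taken from left to right as drawn, either one is a 1,3-dipolar cycloaddition of a nitrone to an alkyne.

One group is all that separates the two drawings: the 2-chlorophenyl member has a 2-chlorophenyl ring on C6, and the cyclopropyl member has a cyclopropyl ring there. On the left-hand side of each reaction stand two molecules. One is the nitrone, with a double bond between C6 and N9, a positive formal charge on N9 and a negative one on O5. The other is propyne, with a triple bond between C7 and C8. On the right-hand side stands one molecule, built on a five-membered ring of N9, O5, C8, C7 and C6, and both formal charges are gone. The right-hand side has two bonds that the left-hand side lacks: C6-C7 forms and O5-C8 forms. C6-N9 drops to a single bond, and C7-C8, triple on the left, is double on the right. The changed group sits directly on C6 on both sides, an atom whose bonds change, and on the right that atom is the ring carbon between N9 and C7. In the 2-chlorophenyl member, the chlorine stands on the ring carbon next to the one bonded to C6, off the atoms whose bonds change.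

One definition serves both members: right-hand side less left-hand side, taken between the separate, relaxed molecules of the two sides; lower means more negative or less positive, and a lower member is named only where the two differ by more than 1.0 kcal/mol; reactants and products keep the structures optimised at B3LYP-D3(BJ)/def2-SVP, where their harmonic frequencies are computed as well; only the kind of energy changes; level and medium stay B3LYP-D3(BJ)/def2-SVP and the gas phase; zero-point correction means adding, for each molecule, the energy that its harmonic vibrations keep at absolute zero.

Taken in electronic energy, the reaction energy is -43.4 kcal/mol in the 2-chlorophenyl member's case and -47.1 kcal/mol in the cyclopropyl member's: the cyclopropyl member is lower in reaction energy by 3.7 kcal/mol.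

In the zero-point-corrected energy the reaction energy of the 2-chlorophenyl member is -39.6 kcal/mol and that of the cyclopropyl member -42.8 kcal/mol: a difference of 3.2 kcal/mol, and the cyclopropyl member lies lower.

The difference, the cyclopropyl member's reaction energy less the 2-chlorophenyl member's, is itself a reaction energy: that of a formal exchange, the cyclopropyl member's reaction run forwards and the 2-chlorophenyl member's run backwards.

As the kind of energy changes, the 2-chlorophenyl member's reaction energy shifts by +3.8 kcal/mol, the cyclopropyl member's by +4.3 kcal/mol: the difference goes from -3.7 kcal/mol to -3.2 kcal/mol, a change of 0.5 kcal/mol.

In this class, where 301 pairs of 307 reactions are counted, the median sizes are 4.0 kcal/mol for the shift of a reaction energy and 0.2 kcal/mol for the change of a difference; in eight pairs out of ten the change stays at 0.4 kcal/mol or less; for the 193 pairs that can be ranked in electronic energy, the ranking in the zero-point-corrected energy is the same in 187, reversed in none and too close to call in 6; this pair was itself counted.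

Given a further pair from this class, the difference in the zero-point-corrected energy can be put equal to the one in electronic energy, a rule that is off by 0.4 kcal/mol or less eight times out of ten; in 187 of the 193 ranked pairs the lower member stays the same; the 0.2 kcal/mol of a difference compares with 4.0 kcal/mol for a reaction energy on its own: at least double; whether the harmonic treatment is right in itself, these counts do not say.

The rule, applied to this pair, misses by 0.5 kcal/mol, outside the 0.4 kcal/mol allowed; and the cyclopropyl member keeps the lower reaction energy from electronic energy to the zero-point-corrected energy.

How often such an estimate holds was counted on some computed cases of the class; for further cases it may hold less often.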